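A: Look at what is drawn in `[H]/[N:9]=[C:8](\C)C(C)(C)[C:5](O)([OH:2])[CH3:7]`. C5 carries two hydroxyl groups and the methyl group C7. One of the hydroxyl oxygens is O2, and it bears H2. A carbon with two methyl groups links C5 to C8. C8 is doubly bonded to N9 and carries a methyl group of its own.

B: And the product?

A: It is `CC(C)([C:8](C)([NH2:9])[CH3:7])[C:5](O)=[O:2]`. The methyl carbon C7 now sits on C8, and the former H2 sits on N9. That means C5-C7 breaks and C7-C8 forms. O2-H2 breaks and N9-H2 forms. C5-O2 rises to a double bond, and C8-N9 drops to a single bond. At the transition state the reacting atoms form a ring of six atoms.

B: What would one say of the sequence from the structures alone?

A: A forecaster who saw only the structures reasoned that the departing methyl group should make O2 more acidic, and that its arrival at C8 should make N9 more basic. It therefore expected the carbon shift to come before the proton transfer. The forecaster pictured a saddle point with O2-H2 still largely intact, and it expected the proton to cross only afterwards. It thought that this would give the path two stages under one barrier.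

B: And its height and position?

A: The forecaster argued that a methyl group should be a poor migrating group, and it expected a costly barrier for that reason. It judged that a favourable reaction energy would pull the saddle point one way and that the poor migrating ability would pull it back, so a central transition state was expected.

B: Then let us walk the path. Conventions, please.

A: On the energies, what follows is electronic energy at B3LYP-D3(BJ)/def2-SVP in the gas phase wherever nothing else is named, with each barrier counted from the minimum at the reactant end of the path. On the bonds, the bond orders are of Wiberg's kind, in the IAO basis.

B: Where do the proton and the methyl group stand near the start of the stretch?

A: 2% into the stretch of the path in which the bonds change, the electronic energy at B3LYP-D3(BJ)/def2-SVP in the gas phase stands at 19.4 kcal/mol above the minimum at the reactant end of the path; C7-C8 is 2.60 Å long (bond order 0.01), N9-H2 is 1.60 Å long (0.19), C5-C7 is 1.70 Å long (0.91), O2-H2 is 1.00 Å long (0.68).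

B: Now look at the two bonds to H2. How do they move relative to each other?

A: Along the path O2-H2 and N9-H2 change together. In detail, O2-H2 reaches half of its change at 17% of the stretch of the path in which the bonds change, and N9-H2 reaches half of its change at 17% of that stretch.

B: And the new carbon-carbon bond?

A: C7-C8 reaches half of its change at 59% of that stretch. The sequence: the blind forecast that C7-C8 would change before O2-H2 along the path does not hold: along the path O2-H2 changes before C7-C8.

B: Where does the saddle point lie in all this?

A: The calculation finds that the transition state comes at 41% of the stretch of the path in which the bonds change. On its position, the blind forecast that the transition state would be central holds: judged by how far the bond changes have come, the transition state is central.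

B: Show me the methyl group between its two carbons, a little beyond that.

A: 51% into the stretch of the path in which the bonds change, the electronic energy at B3LYP-D3(BJ)/def2-SVP in the gas phase stands at 51.0 kcal/mol above the minimum at the reactant end of the path; C7-C8 is 2.37 Å long (bond order 0.38), N9-H2 is 1.04 Å long (0.79), C5-C7 is 2.20 Å long (0.29), O2-H2 is 1.73 Å long (0.10).

B: Does the path divide into parts?

A: The blind forecast that the path would run in two stages does not hold: the path runs in one stage.

B: That leaves the height of the climb.

A: The path's own top corresponds to a barrier of 53.1 kcal/mol in electronic energy above the minimum at the reactant end of the path at B3LYP-D3(BJ)/def2-SVP in the gas phase. A second level on the same geometry yields a barrier of 57.9 kcal/mol in electronic energy above the minimum at the reactant end of the path at ωB97M-V/def2-TZVP//B3LYP-D3(BJ)/def2-SVP in the gas phase.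

B: And the number set down beforehand?

A: As to the height, the blind forecast of 48.0 kcal/mol for the barrier in electronic energy above the minimum at the reactant end of the path at B3LYP-D3(BJ)/def2-SVP in the gas phase came out 5.1 kcal/mol too low.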